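We start with the bonds to be made and broken in `C[C:4](/[C:8](N)=[CH:6]/N)=[C:7](/C)N>>C[C:4]1=[C:8](N)[CH:6](N)[C:7]1(C)N`. Let us write them on the board one at a time. C7-C6 is the new bond, and it closes a ring. C8-C6 drops to a single bond. C8-C4 rises to a double bond. C4-C7 drops to a single bond. So one bond forms and none breaks, while the other three change their order.

Now let us read the two ends. In the open chain, C4 carries a methyl group, C7 carries a methyl group and an amino group, C8 carries an amino group, and C6 carries an amino group and a hydrogen. In the drawn product the ring has four carbons: C4, C8, C6 and C7. C4 and C8 hold the one double bond left in that ring.

Between the two ends lies a saddle point, where the reacting atoms form a ring of four atoms. That saddle point and the minima on both sides were optimised at B3LYP-D3(BJ)/def2-SVP in gas phase, and this is the geometry's own level. Three further levels enter as single points on those structures: B3LYP/def2-SVP, M06-2X/def2-TZVP and ωB97M-V/def2-TZVP. How far does the barrier shift from the geometry's own level to each of these? Which way does each shift run? And what reaction energy does each level give?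

Before we put an energy on the board, we need one convention. Barriers are counted from the minimum at the reactant end of the path; unless something else is named they are given in electronic energy, in the gas phase, at B3LYP-D3(BJ)/def2-SVP.

We begin with the level that carries the same basis set as the geometry's own level. Going from B3LYP-D3(BJ)/def2-SVP to B3LYP/def2-SVP//B3LYP-D3(BJ)/def2-SVP, in electronic energy in the gas phase, moves the barrier, counted from the minimum at the reactant end of the path, by 0.4 kcal/mol, which counts as about the same. Then comes a level with another functional and another basis set. Going from B3LYP-D3(BJ)/def2-SVP to M06-2X/def2-TZVP//B3LYP-D3(BJ)/def2-SVP, in electronic energy in the gas phase, raises the barrier, counted from the minimum at the reactant end of the path, by 3.2 kcal/mol. The last of the three keeps that basis set and changes the functional. Going from B3LYP-D3(BJ)/def2-SVP to ωB97M-V/def2-TZVP//B3LYP-D3(BJ)/def2-SVP, in electronic energy in the gas phase, raises the barrier, counted from the minimum at the reactant end of the path, by 2.0 kcal/mol.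

Now we write the barriers themselves side by side, in the same order of levels. Keeping the structures of the saddle point and of the minima on both sides as B3LYP-D3(BJ)/def2-SVP gave them, the barrier in electronic energy above the minimum at the reactant end of the path in the gas phase is 28.6 kcal/mol at B3LYP-D3(BJ)/def2-SVP, 29.0 kcal/mol at B3LYP/def2-SVP, 31.8 kcal/mol at M06-2X/def2-TZVP and 30.5 kcal/mol at ωB97M-V/def2-TZVP.

The minimum at the product end is the next thing to set against the one at the reactant end. We begin the column with a reaction energy of 9.7 kcal/mol in electronic energy between the minima at the two ends of the path at B3LYP-D3(BJ)/def2-SVP in the gas phase. Beneath it we write a reaction energy of 9.7 kcal/mol in electronic energy between the minima at the two ends of the path at B3LYP/def2-SVP//B3LYP-D3(BJ)/def2-SVP in the gas phase. The next line carries a reaction energy of 8.4 kcal/mol in electronic energy between the minima at the two ends of the path at M06-2X/def2-TZVP//B3LYP-D3(BJ)/def2-SVP in the gas phase. The column closes with a reaction energy of 5.9 kcal/mol in electronic energy between the minima at the two ends of the path at ωB97M-V/def2-TZVP//B3LYP-D3(BJ)/def2-SVP in the gas phase.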